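`[CH:9]#[N+:3][CH2-:6].c1cc(C[C:7]#[CH:1])co1>>c1cc(C[C:7]2=[CH:1][CH:9]=[N:3][CH2:6]2)co1`

`c1ccc([C:9]#[N+:3][CH2-:6])cc1.c1cc(C[C:7]#[CH:1])co1>>c1ccc([C:9]2=[N:3][CH2:6][C:7](Cc3ccoc3)=[CH:1]2)cc1`

Read from left to right, both reactions drawn here are of one class: each is a 1,3-dipolar cycloaddition of a nitrile ylide to an alkyne.

The one change between the two structures is the group on C9: the hydrogen member has a hydrogen atom there, and the phenyl member has a phenyl ring. The rest of the ylide is the same in both drawings. It is a chain of three atoms, C9, N3 and C6, with a formal plus charge on N3 and a formal minus charge on the methylene end, C6. The alkyne partner is the same molecule in both members. C1 is its terminal carbon and C7 its inner carbon, and C7 carries a methylene link to a furan ring.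

In both members two bonds form, C9-C1 and C6-C7, and no bond drawn in the starting molecules breaks. The triple bonds C1-C7 and C9-N3 each drop to a double bond. The changed group sits directly on C9, an atom that gains a bond. The furan ring and its methylene link take part in none of these bond changes.

Each product is a neutral molecule with a five-membered ring that holds one nitrogen atom, one carbon-nitrogen double bond and one carbon-carbon double bond. The ring atoms run C9, N3, C6, C7, C1. The furan side chain stays on C7, and C9 keeps its hydrogen atom in the hydrogen member and its phenyl ring in the phenyl member.

The two barriers have the same kind of zero: the separated molecules; no structure is optimised anew for the other kind of energy: geometries and harmonic frequencies are those of B3LYP-D3(BJ)/def2-SVP; all barriers here come from one level, B3LYP-D3(BJ)/def2-SVP, in the gas phase; at 1.0 kcal/mol or less a gap counts as too close to call; for the free energies every molecule counts as an ideal gas at 1 atm and 298.15 K; two freely moving molecules have become one body at the saddle point, which trades translation and rotation for vibration, and the free energy counts this trade where the electronic energy does not.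

In electronic energy the barrier is 7.5 kcal/mol for the hydrogen member and 6.3 kcal/mol for the phenyl member: the two lie 1.2 kcal/mol apart, and the phenyl member has the lower barrier.

The hydrogen member comes to a barrier of 19.6 kcal/mol in free energy, the phenyl member to one of 18.1 kcal/mol; the gap is 1.5 kcal/mol, and the lower barrier is the phenyl member's.

With the change of the kind of energy the hydrogen member's barrier moves by +12.1 kcal/mol and the phenyl member's by +11.8 kcal/mol; the gap between the two, counted as the phenyl member's barrier less the hydrogen member's, changes from -1.2 kcal/mol to -1.5 kcal/mol, by 0.3 kcal/mol.

Over 242 counted pairs, made of 245 reactions of this class, 12.3 kcal/mol is the median size of a barrier's move and 0.5 kcal/mol that of a gap's; eight of ten gaps move by 1.0 kcal/mol or less; of the 167 pairs with a called gap in electronic energy the order is the same in free energy for 147, the other way round for 1 and too close to call for 19; this pair is one of those counted.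

Should a further pair of this class come up, the gap in free energy is estimated as the gap in electronic energy, plus or minus 1.0 kcal/mol in eight cases of ten; a single barrier is another matter: its median move, 12.3 kcal/mol, is at least twice the gap's, 0.5 kcal/mol; how true the harmonic treatment is lies outside these numbers.

Worked on this pair: a move of 0.3 kcal/mol, within the allowance of 1.0 kcal/mol; the order of the two holds, with the phenyl member the lower in electronic energy as in free energy.

How often such an estimate holds was counted on some computed cases of the class; for further cases it may hold less often.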